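The question: for the reaction `O=[C:4]=[C:6](F)F.C[Si](C)(C)C[C:5]#[C:1]C(F)(F)F>>C[Si](C)(C)C[C:5]1=[C:1](C(F)(F)F)[C:6](F)(F)[C:4]1=O`, how high is the barrier at each of several levels of theory, and how far does each level differ from the level that produced the geometries?

Two bonds have to form: C6-C1 and C4-C5. Two drawn bonds change as well: C6-C4, double in the ketene `O=[C:4]=[C:6](F)F`, drops to a single bond, and C5-C1, triple in the alkyne `C[Si](C)(C)C[C:5]#[C:1]C(F)(F)F`, stands double in the product. The atoms C5, C1, C6 and C4 make up the four-membered ring of `C[Si](C)(C)C[C:5]1=[C:1](C(F)(F)F)[C:6](F)(F)[C:4]1=O`. In that ring C4 carries the carbonyl oxygen, C6 the two fluorines, C1 the trifluoromethyl group and C5 the trimethylsilylmethyl group. As drawn, from left to right, this step is a [2+2] cycloaddition of a ketene with an alkyne to a cyclobutenone.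

The saddle point and the minima on both sides were optimised at B3LYP-D3(BJ)/def2-SVP, and every other level is a single point on those structures. What barrier does the geometry's own level give? What do the single points give? And what separates the two ends of the path at each level? Unless something else is named, barriers are counted from the complex of the two partners and given in electronic energy, in the gas phase, at B3LYP-D3(BJ)/def2-SVP.

For the barrier, the calculation starts from a barrier of 11.6 kcal/mol at B3LYP-D3(BJ)/def2-SVP in the gas phase, in electronic energy, above the complex of the two partners. The first single point comes out with a barrier of 11.5 kcal/mol at B3LYP/6-31G(d)//B3LYP-D3(BJ)/def2-SVP in the gas phase, in electronic energy, above the complex of the two partners. The second yields a barrier of 15.0 kcal/mol at M06-2X/def2-TZVP//B3LYP-D3(BJ)/def2-SVP in the gas phase, in electronic energy, above the complex of the two partners. The third yields a barrier of 8.8 kcal/mol at PBE0-D3(BJ)/def2-TZVP//B3LYP-D3(BJ)/def2-SVP in the gas phase, in electronic energy, above the complex of the two partners. The fourth yields a barrier of 14.7 kcal/mol at ωB97M-V/def2-TZVP//B3LYP-D3(BJ)/def2-SVP in the gas phase, in electronic energy, above the complex of the two partners.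

Now the reaction energies. The optimised structures show a reaction energy of -69.0 kcal/mol at B3LYP-D3(BJ)/def2-SVP in the gas phase, in electronic energy, between the minima at the two ends of the path. The single points, taken in the same sequence, yield a reaction energy of -69.1 kcal/mol at B3LYP/6-31G(d)//B3LYP-D3(BJ)/def2-SVP in the gas phase, in electronic energy, between the minima at the two ends of the path and a reaction energy of -66.9 kcal/mol at M06-2X/def2-TZVP//B3LYP-D3(BJ)/def2-SVP in the gas phase, in electronic energy, between the minima at the two ends of the path. Behind these come a reaction energy of -75.5 kcal/mol at PBE0-D3(BJ)/def2-TZVP//B3LYP-D3(BJ)/def2-SVP in the gas phase, in electronic energy, between the minima at the two ends of the path and a reaction energy of -70.9 kcal/mol at ωB97M-V/def2-TZVP//B3LYP-D3(BJ)/def2-SVP in the gas phase, in electronic energy, between the minima at the two ends of the path.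

How far does each single point stand from the barrier at the geometry's own level? Take the shifts in the sequence used for the barriers. To begin with, going from B3LYP-D3(BJ)/def2-SVP to B3LYP/6-31G(d)//B3LYP-D3(BJ)/def2-SVP, in electronic energy in the gas phase, moves the barrier, counted from the complex of the two partners, by 0.1 kcal/mol: the two values count as about the same. Next, going from B3LYP-D3(BJ)/def2-SVP to M06-2X/def2-TZVP//B3LYP-D3(BJ)/def2-SVP, in electronic energy in the gas phase, raises the barrier, counted from the complex of the two partners, by 3.4 kcal/mol. Then, going from B3LYP-D3(BJ)/def2-SVP to PBE0-D3(BJ)/def2-TZVP//B3LYP-D3(BJ)/def2-SVP, in electronic energy in the gas phase, lowers the barrier, counted from the complex of the two partners, by 2.8 kcal/mol. Finally, going from B3LYP-D3(BJ)/def2-SVP to ωB97M-V/def2-TZVP//B3LYP-D3(BJ)/def2-SVP, in electronic energy in the gas phase, raises the barrier, counted from the complex of the two partners, by 3.1 kcal/mol.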